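Question: in the step `C/[N:7]=[N+:9](\C)[N-:6]C(=O)C(F)(F)F.[CH2:3]=[CH2:5]>>C[N:7]1[N:9](C)[N:6](C(=O)C(F)(F)F)[CH2:5][CH2:3]1`, which groups sit at the reacting atoms, and which bonds change between which labelled atoms?

Answer: a methyl group sits on N7 and another on N9, and N6 carries a carbonyl group whose carbon bears a trifluoromethyl group. C3 and C5 of the alkene are two methylene ends, each with two hydrogen atoms. The step drawn here, read from left to right, is a 1,3-dipolar cycloaddition of an azimine to an alkene.

The three nitrogen atoms of the azimine form an open chain: N7 is joined to N9 by a double bond, and N9 to N6 by a single bond. N9 bears a formal positive charge and N6 a formal negative charge. The alkene meets the two ends of this chain. N7-C3 forms, and N6-C5 forms. N7-N9 drops to a single bond, and C3-C5 drops to a single bond. N7 and N6 each have two neighbours in the azimine and three in the product. The product is a saturated five-membered ring of three nitrogen atoms and two carbon atoms, and as drawn it carries no formal charge.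

No structure was relaxed in a solvent model: each such model acts on the gas-phase geometries as they are; each barrier stands above the separated molecules; the level is B3LYP-D3(BJ)/def2-SVP throughout, and the kind of energy is electronic. This step has a barrier of 4.4 kcal/mol in the gas phase and one of 7.0 kcal/mol in a conductor-like polarizable continuum model of toluene: a change of +2.6 kcal/mol. In the class as counted, 203 steps, this change of medium moves the barrier by +2.3 kcal/mol in the median; +1.0 kcal/mol to +3.5 kcal/mol covers eight of ten steps; this step, itself counted, lies within that span. For a further step that belongs to this class, to get the barrier in the conductor-like model of toluene, add 2.3 kcal/mol to the one in the gas phase, plus or minus 1.3 kcal/mol (so far does the span reach from its median); the margin speaks of the shift alone and leaves open whether the continuum model is right; with 1.3 kcal/mol of margin on 2.3 kcal/mol, eight cases of ten share the sign of the shift, while its size runs from +1.0 kcal/mol to +3.5 kcal/mol. With this step's own numbers the rule reads 4.4 kcal/mol plus 2.3 kcal/mol, or 6.7 kcal/mol; the calculation in the conductor-like model of toluene gives 7.0 kcal/mol, so that 0.3 kcal/mol lies between the two, inside the margin; had nothing been added, 2.6 kcal/mol would lie between the two.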